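Start with what the drawing of `[CH2:5]=[C:9](C)[O:8][CH2:4]/[CH:1]=[CH:2]/C(C)=O` can vouch for, and with nothing beyond it. C2 carries an acetyl group and is double-bonded to C1. C1 is joined to the methylene carbon C4, and C4 is bound to the ether oxygen O8. On its other side O8 is bound to C9, which carries a methyl group and is double-bonded to the methylene end C5.

What has to change? The labelled reaction is `CC(=O)/[CH:2]=[CH:1]/[CH2:4][O:8][C:9](C)=[CH2:5]>>CC(=O)[C@@H:2]([CH2:5][C:9](C)=[O:8])[CH:1]=[CH2:4]`. C5-C2 forms and O8-C4 breaks. C9-O8 rises to a double bond and C4-C1 rises to a double bond. C5-C9 drops to a single bond and C1-C2 drops to a single bond. The reacting atoms C1, C2, C5, C9, O8 and C4 form a ring of six atoms at the transition state.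

Where, then, is the fork? Both paths make and break the same bonds, and they go by different names: the transition state of one is a chair, that of the other a boat, and in both the carbonyl of the acetyl group on C2 is s-cis to the reacting C1-C2 double bond. The chair path ends at `[CH2:4]=[CH:1][C@H:2]([CH2:5][C:9](C)=[O:8])C(C)=O` and the boat path at `[CH2:4]=[CH:1][C@@H:2]([CH2:5][C:9](C)=[O:8])C(C)=O`, two drawings that are mirror images; the hand drawn is arbitrary, since each path gives both enantiomers.

What would one look for before any calculation? The forecaster reasoned that the chair would keep the two fragments staggered. It reasoned that the boat would carry an electronic penalty of its own. It argued that the boat would also bring the methyl on C9 and the acetyl-bearing C2 closer together. The forecaster expected that the chair path would have the lower barrier. The forecaster guessed a size for that gap as well.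

The order of the two barriers comes next. The level is ωB97M-V/def2-TZVP//B3LYP-D3(BJ)/def2-SVP in the gas phase and the energies are given in electronic energy, unless something else is named; a barrier is counted from the reactant at its lowest located minimum. The blind forecast that the chair path would have the lower barrier holds: the barrier in electronic energy above the reactant at its lowest located minimum at ωB97M-V/def2-TZVP//B3LYP-D3(BJ)/def2-SVP in the gas phase on the boat path, 36.2 kcal/mol, is higher than that on the chair path, 33.2 kcal/mol. The blind forecast of 4.0 kcal/mol for the gap by which the chair path would lie below the other, both barriers taken in electronic energy above the reactant at its lowest located minimum at ωB97M-V/def2-TZVP//B3LYP-D3(BJ)/def2-SVP in the gas phase, came out 1.0 kcal/mol too large, which counts as a hit.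

What of the fork itself? The chair path is favoured over the boat path, of the paths computed, and the barrier in electronic energy above the reactant at its lowest located minimum at ωB97M-V/def2-TZVP//B3LYP-D3(BJ)/def2-SVP in the gas phase of the chair path lies 3.0 kcal/mol below that of the boat path.

A sceptic inspects the far end of each path before trusting anything about the middle. How do the two sides compare there? The reaction energy in electronic energy between the separate, relaxed molecules of the two sides at ωB97M-V/def2-TZVP//B3LYP-D3(BJ)/def2-SVP in the gas phase on the boat path, -20.2 kcal/mol, and that on the chair path, -20.2 kcal/mol, are about the same.

The next thing to inspect is the geometry of each saddle point. Bond orders are Wiberg bond orders in the IAO basis, at B3LYP-D3(BJ)/def2-SVP. The chair path shows lengths of 2.36 Å for C5-C2 and 1.93 Å for O8-C4 at the chair transition state. The boat path shows lengths of 2.45 Å for C5-C2 and 1.96 Å for O8-C4 at the boat transition state. Which of these distances separates the two paths? C5-C2 at the boat transition state, 2.45 Å, is longer than that bond at the chair transition state, 2.36 Å. The two paths are about the same in the O8-C4 distance and the mean share of their change in bond order that the two forming and breaking bonds have made, all at the transition state.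

What of the sequence inside each path? O8-C4 is further along than C5-C2 at the chair transition state, and at the boat transition state, C5-C2 is less advanced than O8-C4. How evenly do the forming and the breaking bond share the change? The synchronicity at the boat transition state, 0.63, is smaller than that at the chair transition state, 0.70. Where on the way from reactant to product do these saddle points stand? The transition state is central in both paths.

A last check on the barriers is still owed: the barrier in electronic energy above the reactant at its lowest located minimum at B3LYP-D3(BJ)/def2-SVP in the gas phase on the boat path, 29.2 kcal/mol, is higher than that on the chair path, 27.2 kcal/mol.

And the C5-C2 distance at the transition state: does it go along with the barrier in this pair?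

In this pair the lower barrier in electronic energy above the reactant at its lowest located minimum at ωB97M-V/def2-TZVP//B3LYP-D3(BJ)/def2-SVP in the gas phase goes with the shorter C5-C2 distance at the transition state.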